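`CO/[CH:2]=[CH:3]/COC/[CH:4]=[CH:7]/[CH:6]=[CH:8]/C`

I start with the drawing. A methoxy group sits on C2. A methyl group sits on C8. C3 and C4 each carry a methylene, and those two methylenes share one oxygen. That chain has three atoms. C2 and C3 share a double bond. C4 and C7 share another, and so do C6 and C8, with a single bond joining C7 to C6. I write the step down: `CO/[CH:2]=[CH:3]/COC/[CH:4]=[CH:7]/[CH:6]=[CH:8]/C>>CO[C@H:2]1[C@@H:8](C)[CH:6]=[CH:7][C@H:4]2COC[C@@H:3]21`. As drawn, from left to right, this step is an intramolecular Diels-Alder reaction.

Now I list the bond changes. Two bonds form, C8-C2 and C4-C3. C6-C7 rises to a double bond. C8-C6, C7-C4 and C2-C3 each drop to a single bond. The product as drawn holds a five-membered ring with one oxygen in it, fused to a six-membered ring of carbons. I commit to that list.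

Next I take the forecaster's reasoning, before any number. The forecaster reasoned that the short chain would hold C4 near C3. It mistakenly expected the methoxy group to make C2 the nucleophilic end of its double bond, when in this enol ether that end is C3. The forecaster thought the methyl group would make C8 slightly richer in electrons, which is probably mistaken, since a methyl there tends to enrich C6 and C4 instead. It expected C4-C3 to change before C8-C2. The forecaster expected one stage because it saw no strong donor and acceptor pairing to support a zwitterion. The forecaster thought the chain would ease the cost of the climb, while the closure of the small ring and the methyl group on C8 would add to it. The forecaster judged that balance and named a figure for the barrier. It pictured a central transition state.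

Now I follow the path. Energies are given in electronic energy at B3LYP-D3(BJ)/def2-SVP in the gas phase and a barrier is counted from the minimum at the reactant end of the path, unless something else is named. The bond orders are of Wiberg's kind, in the IAO basis and the charges are IAO charges. I watch C8-C2 and C4-C3 now. Once 2% of the stretch of the path in which the bonds change lies behind, the electronic energy at B3LYP-D3(BJ)/def2-SVP in the gas phase has come to 12.8 kcal/mol above the minimum at the reactant end of the path; C8-C2 measures 2.80 Å (bond order 0.05), C4-C3 measures 2.53 Å (0.07).

Where does the transition state lie? The transition state is reached at 46% of the stretch of the path in which the bonds change. The blind forecast that the transition state would be central does not hold: judged by how far the bond changes have come, the transition state is early.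

How high is the barrier? The calculation gives a 29.6 kcal/mol barrier at ωB97M-V/def2-TZVP//B3LYP-D3(BJ)/def2-SVP in the gas phase, in electronic energy, above the minimum at the reactant end of the path. Beside it stands a 24.9 kcal/mol barrier at B3LYP-D3(BJ)/def2-SVP in the gas phase, in electronic energy, above the minimum at the reactant end of the path. The blind forecast of 24.0 kcal/mol for the barrier in electronic energy above the minimum at the reactant end of the path at B3LYP-D3(BJ)/def2-SVP in the gas phase was 0.9 kcal/mol too low, which counts as a hit.

I settle the course of the path next. The blind forecast that the path would run in one stage holds: the path runs in one stage. On the sequence of the two contacts, the forecast that C4-C3 would change before C8-C2 along the path has the numbers leaning its way: they put C4-C3 ahead, though not by enough on every measure for a firm call.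

Back to C8-C2 and C4-C3 once more. Once 76% of the stretch of the path in which the bonds change lies behind, the electronic energy at B3LYP-D3(BJ)/def2-SVP in the gas phase has come to 8.2 kcal/mol above the minimum at the reactant end of the path; C8-C2 measures 2.08 Å (bond order 0.70), C4-C3 measures 1.73 Å (0.84).

At 76% of that stretch the path is not yet at its end: the energy there lies 31.4 kcal/mol above the minimum at the product end of the path. The step has a reaction energy of -23.2 kcal/mol at B3LYP-D3(BJ)/def2-SVP in the gas phase, in electronic energy, between the minima at the two ends of the path.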